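`C[C@@]1(C=O)C[C@H:7]2[CH:6]=[N:5][C@@H:2]1[N:8]=[N:1]2`

Take a look at the drawing with me. C2 carries N8, N5 and a quaternary carbon, and that carbon bears a methyl group and an aldehyde group. C7 carries N1, C6 and a methylene group, and the methylene group links back to the quaternary carbon. C6 is double-bonded to N5, and the N1=N8 unit bridges C7 and C2. Here is the reaction as drawn: `C[C@@]1(C=O)C[C@H:7]2[CH:6]=[N:5][C@@H:2]1[N:8]=[N:1]2>>C[C@@]1(C=O)C[CH:7]=[CH:6][N:5]=[CH:2]1.[N:1]#[N:8]`.

The step drawn here, read from left to right, is a retro-Diels-Alder loss of dinitrogen from the bicyclic adduct of an azine and an alkene.

What must change? C7-N1 and N8-C2 break, and N1 and N8 leave as one small molecule. In the remaining six-membered ring, C7-C6 rises to a double bond, C2-N5 rises to a double bond and N5-C6 drops to a single bond.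

How hard should this be, judging from the structures alone? The forecaster reasoned that both carbon-nitrogen bonds would have to stretch at once. It expected the nitrogen-nitrogen bond to contract only late. It expected the saddle point to keep much of the cage geometry and to gain little conjugation yet. The forecaster thought the imine would help delocalise the developing pi system. And the overall energy change? The forecaster reasoned that the nitrogen triple bond and the conjugated ring would outweigh the two sigma bonds lost.

Now to the calculation. The level is ωB97M-V/def2-TZVP//B3LYP-D3(BJ)/def2-SVP in the gas phase and the energies are given in electronic energy, unless something else is named; a barrier is counted from the reactant at its lowest located minimum. For this saddle point you get a barrier of 11.0 kcal/mol in electronic energy above the reactant at its lowest located minimum at ωB97M-V/def2-TZVP//B3LYP-D3(BJ)/def2-SVP in the gas phase. The blind forecast of 32.0 kcal/mol for the barrier in electronic energy above the reactant at its lowest located minimum at ωB97M-V/def2-TZVP//B3LYP-D3(BJ)/def2-SVP in the gas phase was 21.0 kcal/mol too high.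

Is that the only number you could quote? Walk along the kinds of energy with me. The next stop is a barrier of 9.0 kcal/mol in electronic energy with zero-point energy above the reactant at its lowest located minimum at ωB97M-V/def2-TZVP//B3LYP-D3(BJ)/def2-SVP in the gas phase. Then comes a barrier of 9.3 kcal/mol in enthalpy above the reactant at its lowest located minimum at ωB97M-V/def2-TZVP//B3LYP-D3(BJ)/def2-SVP in the gas phase. The calculation continues with a barrier of 8.8 kcal/mol in free energy (harmonic, 1 atm) above the reactant at its lowest located minimum at ωB97M-V/def2-TZVP//B3LYP-D3(BJ)/def2-SVP in the gas phase. Beside it stands a barrier of 8.8 kcal/mol in free energy (low modes after Grimme, 1 atm) above the reactant at its lowest located minimum at ωB97M-V/def2-TZVP//B3LYP-D3(BJ)/def2-SVP in the gas phase.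

The standard state of a free energy for dissolved species is the reference concentration at which each species is counted. On that footing you read a barrier of 8.8 kcal/mol in free energy (harmonic, 1 M) above the reactant at its lowest located minimum at ωB97M-V/def2-TZVP//B3LYP-D3(BJ)/def2-SVP in the gas phase. The final variant is a barrier of 8.8 kcal/mol in free energy (low modes after Grimme, 1 M) above the reactant at its lowest located minimum at ωB97M-V/def2-TZVP//B3LYP-D3(BJ)/def2-SVP in the gas phase.

What if you keep the geometries and vary the method? On the geometries optimised at B3LYP-D3(BJ)/def2-SVP, the saddle point's and those of the minima on both sides, the barrier in electronic energy above the reactant at its lowest located minimum in the gas phase comes to 7.6 kcal/mol at B3LYP-D3(BJ)/def2-SVP, 11.3 kcal/mol at PBE0-D3(BJ)/def2-SVP, 12.5 kcal/mol at ωB97X-D/def2-SVP, 11.2 kcal/mol at ωB97X-D/def2-TZVP and 11.0 kcal/mol at ωB97M-V/def2-TZVP. Against the geometry's own level, going from B3LYP-D3(BJ)/def2-SVP to PBE0-D3(BJ)/def2-SVP//B3LYP-D3(BJ)/def2-SVP, in electronic energy in the gas phase, raises the barrier, counted from the reactant at its lowest located minimum, by 3.7 kcal/mol. Likewise, going from B3LYP-D3(BJ)/def2-SVP to ωB97X-D/def2-SVP//B3LYP-D3(BJ)/def2-SVP, in electronic energy in the gas phase, raises the barrier, counted from the reactant at its lowest located minimum, by 4.9 kcal/mol. And going from B3LYP-D3(BJ)/def2-SVP to ωB97X-D/def2-TZVP//B3LYP-D3(BJ)/def2-SVP, in electronic energy in the gas phase, raises the barrier, counted from the reactant at its lowest located minimum, by 3.6 kcal/mol.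

What about a surrounding medium? Going from the gas phase to a conductor-like polarizable continuum model of acetonitrile at B3LYP-D3(BJ)/def2-SVP, in electronic energy, raises the barrier, counted from the reactant at its lowest located minimum, by 1.9 kcal/mol. Next, going from the gas phase to the SMD (solvation model based on density) continuum model of acetonitrile at B3LYP-D3(BJ)/def2-SVP, in electronic energy, raises the barrier, counted from the reactant at its lowest located minimum, by 2.4 kcal/mol. Finally, going from the gas phase to the SMD (solvation model based on density) continuum model of toluene at B3LYP-D3(BJ)/def2-SVP, in electronic energy, raises the barrier, counted from the reactant at its lowest located minimum, by 1.2 kcal/mol.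

Where does the step lead? The path closes with a -33.0 kcal/mol reaction energy in electronic energy between the minima at the two ends of the path at B3LYP-D3(BJ)/def2-SVP in the gas phase. The calculation also reports a -34.9 kcal/mol reaction energy in electronic energy between the minima at the two ends of the path at ωB97M-V/def2-TZVP//B3LYP-D3(BJ)/def2-SVP in the gas phase. Last comes a -33.3 kcal/mol reaction energy in electronic energy between the separate, relaxed molecules of the two sides at ωB97M-V/def2-TZVP//B3LYP-D3(BJ)/def2-SVP in the gas phase. The blind forecast of -40.0 kcal/mol for the reaction energy in electronic energy between the separate, relaxed molecules of the two sides at ωB97M-V/def2-TZVP//B3LYP-D3(BJ)/def2-SVP in the gas phase was 6.7 kcal/mol too low.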